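`COC(=O)[C:9]1=[C:8](c2ccncc2)[C@@H:5]2O[C@H:6]1[CH:1]=[CH:7]2`

The ester group sits on C9 and the pyridyl ring on C8, and C8 and C9 are joined by a double bond in the drawn reactant. C5 stands next to C8, C6 stands next to C9, and the ring oxygen bridges C5 and C6. The other bridge is made of C1 and C7, drawn as a second double bond, with C7 on C5 and C1 on C6. C1 and C7 each carry one hydrogen and no other group. Here is the step as drawn: `COC(=O)[C:9]1=[C:8](c2ccncc2)[C@@H:5]2O[C@H:6]1[CH:1]=[CH:7]2>>COC(=O)[c:9]1[c:8](-c2ccncc2)[cH:5]o[cH:6]1.[CH:7]#[CH:1]`. As drawn, from left to right, this step is a retro-Diels-Alder loss of an alkyne from a 7-oxanorbornadiene to a furan. Two bonds break as drawn, C5-C7 and C6-C1. C1 and C7 leave as `C#C`, and the ring with the oxygen, the ester group and the pyridyl ring remains as `COC(=O)c1cocc1-c1ccncc1`.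

The forecaster reasoned that no intermediate would be needed. It expected the electrons to move in one event through a single transition state, so the path should run in one stage. The forecaster expected a strong driving force from opening the bicyclic skeleton and forming the furan. The forecaster argued that this driving force would keep the barrier in check. The forecaster reasoned that bond breaking and ring formation would advance in step, so the transition state should be central. The forecaster reasoned that the ester group on C9 would draw on the shifting electrons. It expected C6 to accommodate them best (probably a mistake, since the ester would be conjugated with a charge on C5, not on C6), so in its view C6-C1 should lengthen first and C5-C7 should follow.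

Now for the calculation. For everything that comes next, the level is B3LYP-D3(BJ)/def2-SVP in the gas phase and the energies are given in electronic energy, unless something else is named; a barrier is counted from the minimum at the reactant end of the path. Throughout, by bond order is meant the Wiberg bond order in the IAO basis.

How many stages does the path have? The blind forecast that the path would run in one stage holds: the path runs in one stage.

The bonds to watch are C5-C7 and C6-C1: at 3% of the stretch of the path in which the bonds change the electronic energy at B3LYP-D3(BJ)/def2-SVP in the gas phase is 6.2 kcal/mol above the minimum at the reactant end of the path, with C5-C7 at 1.70 Å (bond order 0.89), C6-C1 at 1.61 Å (0.92).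

Do the two bonds change together or one after the other? C6-C1 reaches half of its change at 48% of the stretch of the path in which the bonds change, and C5-C7 reaches half of its change at 43% of that stretch. The blind forecast that C6-C1 would change before C5-C7 along the path has the numbers leaning against it: they put C5-C7 ahead, though not by enough on every measure for a firm call.

Where does the transition state lie? The transition state lies at 52% of the stretch of the path in which the bonds change. The blind forecast that the transition state would be central holds: judged by how far the bond changes have come, the transition state is central.

How high is the climb to that point? It comes to a barrier of 37.5 kcal/mol in electronic energy above the minimum at the reactant end of the path at B3LYP-D3(BJ)/def2-SVP in the gas phase. Beside it stands a barrier of 41.5 kcal/mol in electronic energy above the minimum at the reactant end of the path at ωB97M-V/def2-TZVP//B3LYP-D3(BJ)/def2-SVP in the gas phase. The blind forecast of 31.0 kcal/mol for the barrier in electronic energy above the minimum at the reactant end of the path at B3LYP-D3(BJ)/def2-SVP in the gas phase came out 6.5 kcal/mol too low.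

Now back to C5-C7 and C6-C1: at 95% of the stretch of the path in which the bonds change the electronic energy at B3LYP-D3(BJ)/def2-SVP in the gas phase is 22.7 kcal/mol above the minimum at the reactant end of the path, with C5-C7 at 2.62 Å (bond order 0.05), C6-C1 at 2.54 Å (0.06). The point at 95% of that stretch is not the path's end: its energy stands 11.7 kcal/mol above the minimum at the product end of the path. The calculation gives a reaction energy in electronic energy between the minima at the two ends of the path at B3LYP-D3(BJ)/def2-SVP in the gas phase that comes to 11.0 kcal/mol. The blind forecast of a strong driving force does not hold in electronic energy at this level: the step is uphill.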